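`CC(=O)[C:8]#[N+:4][N-:1]C.C[Si](C)(C)[C:2]#[CH:6]`

The bonds to make and the bonds to break can be read straight off the labels on C8, N4, N1, C2 and C6 in this drawing: `CC(=O)[C:8]#[N+:4][N-:1]C.C[Si](C)(C)[C:2]#[CH:6]>>CC(=O)[c:8]1[n:4][n:1](C)[c:2]([Si](C)(C)C)[cH:6]1`. As drawn, from left to right, this step is a 1,3-dipolar cycloaddition of a nitrile imine to an alkyne.

The left-hand molecule is a short open chain: an acetyl group on C8, a triple bond from C8 to N4, then a single bond from N4 to N1, and a methyl group on N1. N4 is drawn with a positive charge and N1 with a negative one. The other molecule is trimethylsilylacetylene, with a triple bond between C2 and C6, a trimethylsilyl group on C2 and a hydrogen on C6. The product is one molecule with a five-membered ring of three carbons and two nitrogens, drawn with no formal charges. Two bonds are new on the product side: C8-C6 forms between the carbon with the acetyl group and the alkyne carbon with the hydrogen, and N1-C2 forms between the nitrogen with the methyl group and the carbon with the silyl group. No pair of bonded atoms is drawn apart on that side. C8-N4 and C6-C2, both triple on the left, are ring bonds on the right.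

By reaction energy is meant the difference between the separate, relaxed molecules of the two sides; the geometries come from B3LYP-D3(BJ)/def2-SVP and stay the same at both levels; electronic energies in the gas phase are used throughout. For this step the calculation gives a reaction energy of -100.2 kcal/mol at B3LYP/def2-SVP and of -109.3 kcal/mol at B3LYP-D3(BJ)/def2-SVP; the shift is -9.1 kcal/mol. Among the 384 steps counted for this class, the shift has its median at -7.7 kcal/mol; -9.7 kcal/mol to -5.3 kcal/mol holds eight of ten; this step is among those counted and lies inside that span. For a further step of this class, the estimate of the reaction energy at B3LYP-D3(BJ)/def2-SVP is the value at B3LYP/def2-SVP less 7.7 kcal/mol, with a margin of 2.4 kcal/mol, as far as that span reaches from the median; what the margin covers is the shift's spread among the counted steps, not the error of either level. This step by the rule: -100.2 kcal/mol less 7.7 kcal/mol comes to -107.9 kcal/mol; the value computed at B3LYP-D3(BJ)/def2-SVP is -109.3 kcal/mol, a gap of 1.4 kcal/mol, inside the margin.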